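`Fc1ccc([C:6]2=[C:7](F)[C:3](=[O:4])[C:1](=[O:8])[O:5]2)cc1>>[O+:8]#[C-:1].Fc1ccc([C:6](=[O:5])[C:7](F)=[C:3]=[O:4])cc1`

`C[Si](C)(C)O[C:6]1=[C:7](F)[C:3](=[O:4])[C:1](=[O:8])[O:5]1>>C[Si](C)(C)O[C:6]([C:7](F)=[C:3]=[O:4])=[O:5].[C-:1]#[O+:8]`

The two reactions shown share their class: either one, taken from left to right as drawn, is a loss of carbon monoxide from a furan-2,3-dione to an alpha-oxoketene.

The single change between the two structures is the group on C6: a 4-fluorophenyl ring in the 4-fluorophenyl member, and a trimethylsiloxy group, bound through its oxygen, in the trimethylsiloxy member. The left-hand side of each reaction is one molecule built on a five-membered ring. That ring runs from O5 through C1, C3, C7 and C6 back to O5, with O8 as the carbonyl oxygen on C1, O4 as the carbonyl oxygen on C3, and fluorine on C7. The right-hand side of each reaction is two molecules: carbon monoxide, made up of C1 and O8, and the alpha-oxoketene, an open chain running O5, C6, C7, C3, O4. In both members, O5-C1 and C1-C3 break, and the five-membered ring is gone. No pair of atoms is bonded on the right-hand side that is unbonded on the left-hand side. O5-C6 rises to a double bond, C3-C7 rises to a double bond, and C7-C6 drops to a single bond. C1-O8 is drawn as a triple bond on the right-hand side. C6 is thus an atom whose bonds change, and the varied group stands directly on it on both sides of each reaction.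

A difference of 1.0 kcal/mol or less is too close to call; above that, the lower reaction energy is the more negative or less positive one; both reaction energies are defined alike: the difference between the separate, relaxed molecules of the two sides, with the left-hand side subtracted; the same structures, optimised at B3LYP-D3(BJ)/def2-SVP, are used for both kinds of energy, and the harmonic frequencies come from that level; the reaction energies compared come from the single level B3LYP-D3(BJ)/def2-SVP, for the gas phase; the conditions behind a free energy are an ideal gas at 1 atm for each molecule, and 298.15 K; both reactions split one molecule into two; the entropy gained with the new free motion enters only the free energy, with a minus sign.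

The 4-fluorophenyl member has a reaction energy of 31.2 kcal/mol in electronic energy, the trimethylsiloxy member one of 17.8 kcal/mol, so that the trimethylsiloxy member lies 13.4 kcal/mol lower.

For the reaction energy in free energy the calculation returns 15.1 kcal/mol for the 4-fluorophenyl member and 2.9 kcal/mol for the trimethylsiloxy member, so that the trimethylsiloxy member lies 12.2 kcal/mol lower.

The trimethylsiloxy member's reaction energy less the 4-fluorophenyl member's equals the energy of an exchange on paper, in which the trimethylsiloxy member's reaction runs forwards and the 4-fluorophenyl member's backwards.

On going from electronic energy to free energy the reaction energy of the 4-fluorophenyl member shifts by -16.1 kcal/mol, the one of the trimethylsiloxy member by -14.9 kcal/mol; that takes the difference from -13.4 kcal/mol to -12.2 kcal/mol: a change of 1.2 kcal/mol.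

For this class the count runs over 387 pairs, which draw on 281 reactions: this change of the kind of energy shifts a reaction energy by 15.7 kcal/mol and the difference within a pair by 0.3 kcal/mol, median sizes; in eight pairs out of ten the difference changes by at most 0.6 kcal/mol; 227 pairs can be ranked in electronic energy, and in free energy the ranking is unchanged in 219, reversed in none and lost, as too close, in 8; this pair was itself counted for the class.

In the case of one more pair from this class, take the difference in free energy to be its value in electronic energy: within 0.6 kcal/mol of that value eight times out of ten; the lower member stays the lower in 219 of 227 pairs that can be ranked; single reaction energies are shifted at least twice as much, 15.7 kcal/mol against 0.3 kcal/mol in the median; whether the harmonic treatment is right in itself, these counts do not say.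

The rule, applied to this pair, misses by 1.2 kcal/mol, outside the 0.6 kcal/mol allowed; the ranking is the same both times: the trimethylsiloxy member lies lower in electronic energy and in free energy.

How often such an estimate holds was counted on some computed cases of the class; for further cases it may hold less often.

With the geometries unchanged, a better level, ωB97M-V/def2-TZVP, gives electronic reaction energies of +23.2 kcal/mol for the 4-fluorophenyl member and +10.7 kcal/mol for the trimethylsiloxy member. In free energy that makes -4.2 kcal/mol for the trimethylsiloxy member, which is downhill, not uphill.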